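`C=C/[CH:6]=[N+:7](/C)[O-:3].FC(F)[C:8]#[CH:4]`

What happens to this reaction when the vinyl group on C6 is replaced by a cyclopropyl group?

Let us start with that one change, the group on C6. The vinyl member starts from `C=C/[CH:6]=[N+:7](/C)[O-:3]`, and the cyclopropyl member starts from `C/[N+:7]([O-:3])=[CH:6]/C1CC1`. Each of them meets the same alkyne, `FC(F)[C:8]#[CH:4]`, and nothing else differs between the two reactions.

Now find C6 in the reaction as drawn for the vinyl member: `C=C/[CH:6]=[N+:7](/C)[O-:3].FC(F)[C:8]#[CH:4]>>C=C[C@H:6]1[N:7](C)[O:3][CH:4]=[C:8]1C(F)F`. Two bonds form, C6-C8 and O3-C4. The product ring holds five atoms: C6, N7, O3, C4 and C8. The cyclopropyl member forms the same two bonds, and in both members the varied group stands directly on an atom that gains a bond.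

That leaves some open questions. How high is the barrier in each member? How long are the two forming bonds at each transition state? Where does each reaction end?

Take the barrier to begin with. Here, energies are given in electronic energy at ωB97M-V/def2-TZVP//B3LYP-D3(BJ)/def2-SVP in the gas phase, unless something else is named, and a barrier is counted from the separated molecules. For this pair, from the vinyl member to the cyclopropyl member the barrier in electronic energy above the separated molecules at ωB97M-V/def2-TZVP//B3LYP-D3(BJ)/def2-SVP in the gas phase goes down by 1.5 kcal/mol, from 9.5 kcal/mol to 8.0 kcal/mol.

Next, look inside each transition state. Here, the bond orders are of Wiberg's kind, in the IAO basis and the charges are IAO charges, at B3LYP-D3(BJ)/def2-SVP. Along the path, the transition state is early in both members.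

The group stands on C6. The bond to ask about now is C6-C8. The vinyl member shows C6-C8 at 2.26 Å and O3-C4 at 1.97 Å at the transition state of the vinyl member, and the cyclopropyl member shows C6-C8 at 2.28 Å and O3-C4 at 2.03 Å at the transition state of the cyclopropyl member. Looking across several features at once, the two members are about the same in the C6-C8 distance, the charge on C6, the charge on C8 and the charge on C4, all at the transition state.

What about the bond at the opposite end of the ring, O3-C4? Side by side, O3-C4 at the transition state of the cyclopropyl member, 2.03 Å, is longer than that bond at the transition state of the vinyl member, 1.97 Å. How do the two forming bonds compare within the cyclopropyl member? There, O3-C4 and C6-C8 are about equally far along at the transition state of the cyclopropyl member.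

O3 is a reacting atom too. The vinyl member has -0.40 e on O3 at the transition state of the vinyl member, and the cyclopropyl member has -0.42 e on O3 at the transition state of the cyclopropyl member.

Where does each reaction end? For the two products, the reaction energy in electronic energy between the separate, relaxed molecules of the two sides at ωB97M-V/def2-TZVP//B3LYP-D3(BJ)/def2-SVP in the gas phase for the cyclopropyl member, -54.8 kcal/mol, is lower than that for the vinyl member, -50.9 kcal/mol.

A final pair of barriers comes from the method used for the geometries: the barrier in electronic energy above the separated molecules at B3LYP-D3(BJ)/def2-SVP in the gas phase for the cyclopropyl member, 2.8 kcal/mol, is lower than that for the vinyl member, 5.7 kcal/mol.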